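In the diene `[CH2:3]=[CH:1][C:6](=[CH2:7])C=O`, a formyl group sits on C6, which is bonded to the terminal carbon C7, and C1 links C6 to the other terminal carbon, C3. The aldehyde partner is `CC(=O)OC[CH:9]=[O:8]` in the acetoxymethyl member and `[O:8]=[CH:9]C(F)F` in the difluoromethyl member. The group that varies stands on C9, the carbonyl carbon, an atom that takes up a new bond. The acetoxymethyl reaction is drawn as `O=C[C:6]([CH:1]=[CH2:3])=[CH2:7].CC(=O)OC[CH:9]=[O:8]>>CC(=O)OC[C@H:9]1[CH2:7][C:6](C=O)=[CH:1][CH2:3][O:8]1`, and the difluoromethyl one as `O=C[C:6]([CH:1]=[CH2:3])=[CH2:7].FC(F)[CH:9]=[O:8]>>O=C[C:6]1=[CH:1][CH2:3][O:8][C@H:9](C(F)F)[CH2:7]1`. C7-C9 and C3-O8 form, C9-O8, C1-C3 and C6-C7 drop to single bonds, C6-C1 rises to a double bond, and a ring closes. The forecaster reasoned that a carbonyl carbon would need strong activation to act in this addition. The forecaster argued that two fluorine atoms on the carbon beside C9 would withdraw electron density far more effectively than the acetoxymethyl group. The forecaster expected the difluoromethyl aldehyde to offer a lower lying acceptor orbital at C9. The forecaster concluded that the difluoromethyl member would have the lower barrier, and it guessed a size for the gap. What follows is electronic energy at ωB97M-V/def2-TZVP on geometries from B3LYP-D3(BJ)/def2-SVP in the gas phase, with each barrier counted from the separated molecules, wherever nothing else is named. The blind forecast that the difluoromethyl member would have the lower barrier holds: the barrier in electronic energy above the separated molecules at ωB97M-V/def2-TZVP//B3LYP-D3(BJ)/def2-SVP in the gas phase for the acetoxymethyl member, 24.5 kcal/mol, is higher than that for the difluoromethyl member, 19.5 kcal/mol. On the size of the gap, the blind forecast of 3.0 kcal/mol for the gap by which the difluoromethyl member would lie below the other, both barriers taken in electronic energy above the separated molecules at ωB97M-V/def2-TZVP//B3LYP-D3(BJ)/def2-SVP in the gas phase, came out 2.0 kcal/mol too small, which counts as a hit. Member against member, the barrier in electronic energy above the separated molecules at ωB97M-V/def2-TZVP//B3LYP-D3(BJ)/def2-SVP in the gas phase of the acetoxymethyl member lies 5.0 kcal/mol above that of the difluoromethyl member. By bond order is meant the Wiberg bond order in the IAO basis, by charge the IAO charge, at B3LYP-D3(BJ)/def2-SVP. Each transition state is exo, with six reacting atoms in its ring. The bond to ask about at the substituted atom is C7-C9. The optimised structures have C7-C9 at 2.08 Å and C3-O8 at 2.10 Å at the transition state of the difluoromethyl member, against C7-C9 at 2.09 Å and C3-O8 at 2.05 Å at the transition state of the acetoxymethyl member. The two members are about the same in the C7-C9 distance, the charge on C7, the charge on C3 and the charge on O8, all at the transition state. The other forming bond is C3-O8, where C3-O8 at the transition state of the difluoromethyl member, 2.10 Å, is longer than that bond at the transition state of the acetoxymethyl member, 2.05 Å. At the substituted carbon, the charge on C9 at the transition state of the difluoromethyl member, 0.12 e, is more negative than that at the transition state of the acetoxymethyl member, 0.15 e. On position along the path, the transition state is early in both members. For the whole step, the calculation finds that the reaction energy in electronic energy between the separate, relaxed molecules of the two sides at ωB97M-V/def2-TZVP//B3LYP-D3(BJ)/def2-SVP in the gas phase for the acetoxymethyl member, -32.8 kcal/mol, is higher than that for the difluoromethyl member, -37.5 kcal/mol. Finally, in a second computed pair, the barrier in electronic energy above the separated molecules at B3LYP-D3(BJ)/def2-SVP in the gas phase for the difluoromethyl member, 12.6 kcal/mol, is lower than that for the acetoxymethyl member, 18.3 kcal/mol.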